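The forecaster thought straight away of the sulfinyl oxygen. The step as drawn runs `COC(OC)[S@:1](=[O:8])[S:4][CH:2](C)C>>COC(OC)[S:1][OH:8].C[C:2](C)=[S:4]`. As drawn, from left to right, this step is a syn elimination of a thiosulfinate over five centres, giving a thiocarbonyl compound and a sulfenic acid.

Reading the drawing comes before anything else. S1 carries the dimethoxymethyl group, the oxygen O8 and the sulfur S4. S4 is joined to C2, which bears two methyl groups and the hydrogen H2. As drawn, H2-O8 forms, H2-C2 breaks and S4-S1 breaks, C2-S4 rises to a double bond and S1-O8 drops to a single bond. O8, S1, S4, C2 and H2 make up the ring of five atoms at the transition state.

The forecaster reasoned that O8 would act as an internal base and take H2 from C2 in a cyclic, concerted motion. It reasoned that the sulfur-sulfur bond was weak and long, so stretching it should cost little. The forecaster thought the two methyl groups on C2 would help the new carbon-sulfur double bond. It argued that the two oxygens of the dimethoxymethyl group should draw electrons away and make S1 a better leaving group for S4. Against this the forecaster expected an awkward five-membered arrangement with a long sulfur-sulfur edge. It also expected a nearly linear hydrogen transfer and a sulfenic acid of no special stability. The forecaster judged the two sides against each other and named a figure for the barrier.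

For the saddle point the forecaster expected the hydrogen transfer to be roughly midway. It expected the sulfur-sulfur bond to be well stretched but unbroken, since bond breaking towards a soft and polarizable sulfur pair should run smoothly. The forecaster concluded that the transition state would be central, with neither the hydrogen transfer nor the sulfur-sulfur cleavage dominant.

Now the calculation, and the height of the step comes first. What follows is electronic energy with zero-point energy at ωB97M-V/def2-TZVP on geometries from B3LYP-D3(BJ)/def2-SVP in the gas phase, with each barrier counted from the reactant at its lowest located minimum, wherever nothing else is named. The climb comes out as a barrier of 24.6 kcal/mol at ωB97M-V/def2-TZVP//B3LYP-D3(BJ)/def2-SVP in the gas phase, in electronic energy with zero-point energy, above the reactant at its lowest located minimum. The blind forecast of 27.0 kcal/mol for the barrier in electronic energy with zero-point energy above the reactant at its lowest located minimum at ωB97M-V/def2-TZVP//B3LYP-D3(BJ)/def2-SVP in the gas phase came out 2.4 kcal/mol too high. For the step as a whole, the calculation has an 11.3 kcal/mol reaction energy at ωB97M-V/def2-TZVP//B3LYP-D3(BJ)/def2-SVP in the gas phase, in electronic energy with zero-point energy, between the separate, relaxed molecules of the two sides.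

Next, the saddle point itself, which carries a single imaginary frequency of 1281i cm-1. In that motion, H2-O8 makes up 49% of the stretching of the three forming and breaking bonds in the imaginary mode, and H2-C2 makes up 51% of the stretching of the three forming and breaking bonds in the imaginary mode. S4-S1 makes up 0% of the stretching of the three forming and breaking bonds in the imaginary mode.

On to the distances. The computed path starts with H2-C2 measuring 1.10 Å at the reactant end of the path and passes through H2-C2 measuring 1.35 Å at the transition state. On the oxygen side the optimised structure has H2-O8 measuring 1.24 Å. The forecast of 1.25 Å for H2-O8 came out 0.01 Å too long, which counts as a hit. The path ends with H2-O8 measuring 0.98 Å at the product end of the path. The sulfur pair starts from S4-S1 measuring 2.20 Å at the reactant end of the path and reaches S4-S1 measuring 2.60 Å at the transition state. The forecast of 2.70 Å for S4-S1 came out 0.10 Å too long, which counts as a hit.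

Now the bonding. Bond orders are Wiberg bond orders in the IAO basis and charges are IAO charges, at B3LYP-D3(BJ)/def2-SVP. The saddle point has an H2-O8 bond order of 0.44 at the transition state, an H2-C2 bond order of 0.43 and an S4-S1 bond order of 0.39. Beside them stand a C2-S4 bond order of 1.33 and an S1-O8 bond order of 1.11.

Then the timing. Along the path the bonds change in one stage. Along the path H2-C2 and H2-O8 change together. Along the path H2-O8 and S4-S1 change together.

How far has each bond come? For the hydrogen, H2-O8 stands at 52% of its change in bond order at the transition state, and H2-C2 stands at 52% of its change in bond order. H2-O8 and H2-C2 are about equally far along at the transition state. For the sulfur pair, S4-S1 stands at 49% of its change in bond order at the transition state. On average the three forming and breaking bonds stand at 51% of their change in bond order, with a synchronicity of 0.98 at the transition state. The blind forecast that the transition state would be central holds: the transition state is central.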